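In `COc1cccc([C@@:8]2(C)[CH:7]=[CH:3][CH2:4][S:6]2(=O)=O)c1>>COc1cccc(/[C:8](C)=[CH:7]\[CH:3]=[CH2:4])c1.O=[S:6]=O`, which bonds have to break and which change their order, starting with C8-S6 and C4-S6?

As drawn, from left to right, this step is a cheletropic loss of sulfur dioxide from a 3-sulfolene to a diene.

Take the bonds one at a time, reading them off the drawing. Both bonds to sulfur, C8-S6 and C4-S6, break, and these are the two bonds that break. No bond forms between atoms that were apart in the reactant: go through the labels and you find no new pair of neighbours. The other three changes lie along the carbon chain C8, C7, C3, C4. C8-C7 rises to a double bond, C3-C4 rises to a double bond, and C7-C3 drops to a single bond.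

Now look at what sits on those atoms in the reactant. The ring has five members: S6, C8, C7, C3 and C4, in that order around it. S6 carries two oxygens, each double-bonded to it. C8 is a quaternary carbon and a stereocentre, and its four neighbours are S6, C7, a methyl group and a benzene ring. That benzene ring carries a methoxy group, with one ring carbon between the carbon bearing the methoxy group and the carbon joined to C8. C7 and C3 are the two alkene carbons of the ring, each with one hydrogen. C4 is a methylene group between C3 and S6. Sulfur is thus held by two different carbons: C8, with its methyl group and benzene ring, and C4, with its two hydrogens.

The step gives two molecules. What is new in the diene `[CH2:4]=[CH:3]/[CH:7]=[C:8](/C)c1cccc(OC)c1` is its pair of double bonds, C8-C7 and C3-C4, joined through C7-C3: the ring is gone, C8 bears the methyl group and the benzene ring and has three neighbours, and C4 is a methylene end. S6 stands in sulfur dioxide, `O=S=O`, bonded to its two oxygens.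

Both barriers count from the reactant at its lowest located minimum, at B3LYP-D3(BJ)/def2-SVP, with geometries and harmonic frequencies of that level, as an ideal gas at 298.15 K and 1 atm; in this class one molecule passes through the saddle point. Added here are the changes in zero-point energy and thermal enthalpy and the entropy term, which is minus the temperature times the change in entropy. 18.5 kcal/mol in electronic energy, 15.1 kcal/mol in free energy: a correction of -3.4 kcal/mol. By itself the entropy term is -1.7 kcal/mol: on one molecule's way to the saddle point, translation and nearly all rotation stay as they were. Over 488 counted reactions of the class: a median of -2.6 kcal/mol, -3.3 kcal/mol to -1.8 kcal/mol for four in five; here it lies under that range. For a further reaction of the class: its electronic barrier less 2.6 kcal/mol, margin 0.8 kcal/mol: enough in at least four of five counted reactions. Here: 18.5 kcal/mol less 2.6 kcal/mol leaves 15.9 kcal/mol, against 15.1 kcal/mol computed: 0.8 kcal/mol apart, inside the margin; the margin is the longer of that range's two sides from the median, so a reaction beyond the end nearer the median can still lie inside it. On the same geometries the more reliable ωB97M-V/def2-TZVP gives this step an electronic barrier of 32.1 kcal/mol.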